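Read the two reactants as drawn. The methyl member is `C#[C:7][CH:9](C)[CH:3](C)[C:6](C)=O` and the hydrogen member is `C#[C:7][CH:9](C)[CH2:3][C:6](C)=O`. In both, C9 bears a methyl group and the alkyne carbon C7, and C3 sits between C9 and the acetyl carbon C6. The one change is on C3: a methyl group in one member, a hydrogen in its place in the other. C3 is itself a reacting atom. Between reactant and products C6-C7 forms, the bond from C3 to C6 breaks, the bond from C9 to C7 breaks, and the bond from C3 to C9 rises to a double bond. The products are the alkynyl ketone `C#CC(C)=O` in both cases, with `C/C=C\C` from the methyl member and `C=CC` from the hydrogen member. The reacting atoms form a ring of four atoms at the transition state.

The forecaster reasoned that a methyl group on the carbon giving up the acetyl group would weaken the breaking bond. It reasoned also that the extra methyl group would stabilise the emerging double bond, since an internal alkene should lie below a terminal one. Against that, the forecaster thought the cis arrangement of the two methyl groups would take back part of the advantage. It expected the methyl member to have the lower barrier, by a gap that would stay small.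

Before any energy, the convention: what follows is electronic energy at B3LYP-D3/TZVP in the gas phase wherever nothing else is named, with each barrier counted from the reactant as the data set optimised it on its own. The energies are the RGD1 data set's own, at B3LYP-D3/TZVP; the set assigned each saddle point to its reaction with a trained classifier and reports no path followed from any of them at a DFT level; bond orders and charges are ours, at B3LYP-D3(BJ)/def2-SVP on the data set's geometries. On which member it is: the blind forecast that the methyl member would have the lower barrier holds: the barrier in electronic energy at B3LYP-D3/TZVP in the gas phase (above the reactant as the data set optimised it on its own) for the methyl member, 80.5 kcal/mol, is lower than that for the hydrogen member, 81.9 kcal/mol. As for the size of the difference, the blind forecast of 2.0 kcal/mol for the gap by which the methyl member would lie below the other, both barriers taken in electronic energy at B3LYP-D3/TZVP in the gas phase (above the reactant as the data set optimised it on its own), came out 0.6 kcal/mol too large, which counts as a hit. Stated directly, the barrier in electronic energy at B3LYP-D3/TZVP in the gas phase (above the reactant as the data set optimised it on its own) of the methyl member lies 1.4 kcal/mol below that of the hydrogen member.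

Now the two saddle points, beginning with the bond at the substituted carbon. The optimised structures show that C6-C3 at the transition state of the hydrogen member, 1.70 Å, and C3-C6 at the transition state of the methyl member, 1.71 Å, are about the same. For the other breaking bond, C7-C9 at the transition state of the hydrogen member, 2.05 Å, and C9-C7 at the transition state of the methyl member, 2.03 Å, are about the same. For the forming bond, C6-C7 at the transition state of the hydrogen member, 1.68 Å, and that bond at the transition state of the methyl member, 1.67 Å, are about the same.

A word on terms: by bond order is meant the Wiberg bond order in the IAO basis, by charge the IAO charge, at B3LYP-D3(BJ)/def2-SVP on the data set's geometries. Within the methyl member, C6-C7 is further along than C3-C6 at the transition state of the methyl member, and at the transition state of the methyl member, C9-C7 is further along than C3-C6. Within the hydrogen member, at the transition state of the hydrogen member, C6-C7 is further along than C6-C3, and at the transition state of the hydrogen member, C7-C9 is further along than C6-C3. On position, the transition state is central in both members.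

The charges on the four ring atoms come next, C3 among them. At the substituted carbon, the charge on C3 at the transition state of the hydrogen member, -0.32 e, is more negative than that at the transition state of the methyl member, -0.16 e. At the acetyl carbon, the charge on C6 at the transition state of the hydrogen member, 0.35 e, and that at the transition state of the methyl member, 0.34 e, are about the same. At C3's neighbour in the new alkene, the charge on C9 at the transition state of the hydrogen member, 0.06 e, and that at the transition state of the methyl member, 0.05 e, are about the same, and at the alkyne carbon, the charge on C7 at the transition state of the hydrogen member, -0.12 e, and that at the transition state of the methyl member, -0.11 e, are about the same.

What remains is the product side, where the two alkenes differ by that same methyl group: the reaction energy in electronic energy at B3LYP-D3/TZVP in the gas phase (between the molecules of the two sides, each as the data set optimised it on its own) for the hydrogen member, 26.0 kcal/mol, is higher than that for the methyl member, 24.8 kcal/mol.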